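Which bonds change in the step `O=[C:3]=[CH2:1].CCO[CH:4]=[CH2:2]>>CCO[C@@H:4]1[CH2:1][C:3](=O)[CH2:2]1`, and what stands at each reacting atom?

As drawn, from left to right, this step is a [2+2] cycloaddition of a ketene with an alkene to a cyclobutanone.

C1-C4 forms and C3-C2 forms, and these are the two new bonds of the product side. C1-C3 drops to a single bond, and C2-C4 drops to a single bond. The left side holds two molecules. The ketene `[CH2:1]=[C:3]=O` has C1 as its methylene end, with two hydrogens, and C3 as the carbon between C1 and the oxygen, with that oxygen doubly bonded and with zero hydrogens. Ethyl vinyl ether `[CH2:2]=[CH:4]OCC` is the alkene: C2 is its methylene end, with two hydrogens, and C4 carries one hydrogen and the ethoxy group, attached through its oxygen. The right side holds one molecule, `CCO[CH:4]1[CH2:1][C:3](=O)[CH2:2]1`, whose ring has four carbon atoms, C1, C3, C2 and C4. C3 is the ketone carbon of that ring. The ethoxy group stands on C4, the ring atom opposite C3.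

Both reaction energies are differences between the separate, relaxed molecules of the two sides, product side less reactant side; throughout this class two molecules become one; a single level serves throughout, B3LYP-D3(BJ)/def2-SVP in the gas phase, for geometries and harmonic frequencies too. In electronic energy the reaction energy is -22.8 kcal/mol, with zero-point energy -18.6 kcal/mol: this step's correction comes to +4.2 kcal/mol. Every vibration keeps some energy even at absolute zero, its zero-point energy; one molecule made from two has more vibrations than the two had together. Class aside, over 22,029 computed steps in which two molecules become one, none larger than 28 non-hydrogen atoms, the median correction is +4.5 kcal/mol, four in five from +3.4 kcal/mol to +5.6 kcal/mol; a step of an unknown class can go by this: add 4.5 kcal/mol to its electronic reaction energy, give or take 1.1 kcal/mol. That count is mostly of cycloadditions, though, and a whole class of any kind can lie outside its margin. Set apart as this class, 85 counted steps show a median correction of +4.1 kcal/mol, with +3.5 kcal/mol to +5.0 kcal/mol for four in five; the step told here stands inside that range. The class's rule gives a further step's reaction energy with zero-point energy as its electronic reaction energy plus 4.1 kcal/mol, give or take 0.9 kcal/mol, as far as that range reaches from the median; it is the correction's spread that the margin measures: how accurate the reaction energy is at this level is another matter. This step by the coarser rule: -18.3 kcal/mol, against -18.6 kcal/mol from the calculation, a gap of 0.3 kcal/mol, inside that rule's margin of 1.1 kcal/mol. The class's rule, worked likewise: -22.8 kcal/mol plus 4.1 kcal/mol gives -18.7 kcal/mol, 0.1 kcal/mol from the computed -18.6 kcal/mol, inside the class's margin of 0.9 kcal/mol; on this step the class's rule is the closer of the two.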